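Start with the drawing and the groups on the reacting atoms: `CC(C)O[C:4](=[O:7])[CH:9]=[C:6]=[O:3].c1csc([CH:8]=[O:5])c1>>CC(C)O[C:4]1=[CH:9][C:6](=[O:3])[O:5][C@@H:8](c2cccs2)[O:7]1`. The step drawn here, read from left to right, is a [4+2] cycloaddition of an alpha-oxoketene with a carbonyl compound to a 1,3-dioxin-4-one.

Left-hand molecule: C4 is an ester carbon, carrying the isopropoxy oxygen and doubly bonded to O7. C4 is bonded to C9, a carbon with one hydrogen, and C9 is doubly bonded to the ketene carbon C6, which in turn is doubly bonded to O3. The partner is an aldehyde on a thiophene ring: C8 carries one hydrogen, is doubly bonded to O5 and is attached to the ring carbon next to sulfur. Two bonds form. O7-C8 joins the ester oxygen to the aldehyde carbon, and C6-O5 joins the ketene carbon to the aldehyde oxygen. C8-O5 drops to a single bond. C9-C6 drops to a single bond as well, O7-C4 drops to a single bond, and C4-C9 rises to a double bond. The new ring of the product has six atoms: C4, C9, C6, O5, C8 and O7. In the product, C4 bears two oxygens, O7 and the isopropoxy oxygen. C6 is a carbonyl carbon joined to O5 and C9. C8 is a stereocentre, drawn as one configuration, with O5, O7, its hydrogen and the thiophene ring on it.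

Barriers are heights above the separated molecules; every structure stays as optimised in the gas phase; a solvent model changes the energy alone; one level serves throughout, B3LYP-D3(BJ)/def2-SVP, and the energies are electronic. This step's barrier is 2.3 kcal/mol in the gas phase and 4.9 kcal/mol in a conductor-like polarizable continuum model of acetonitrile; the shift with the change of medium is +2.6 kcal/mol. In the class as counted, 86 steps, the median of the shifts is +2.6 kcal/mol, and +1.2 kcal/mol to +3.4 kcal/mol is the span of eight in ten; this step belongs to those counted and lies within that span. If a further step of this class is in question, the estimate of the barrier in the conductor-like model of acetonitrile is the value in the gas phase plus 2.6 kcal/mol; the margin that goes with the estimate is 1.4 kcal/mol (so far does the span reach from its median); the margin is on the shift alone, not on how true the continuum model is; with 1.4 kcal/mol of margin on 2.6 kcal/mol, eight cases of ten share the sign of the shift, while its size runs from +1.2 kcal/mol to +3.4 kcal/mol. For the step at hand, 2.3 kcal/mol plus 2.6 kcal/mol gives 4.9 kcal/mol, the very value computed in the conductor-like model of acetonitrile, to the tenth; with nothing added the gap would be 2.6 kcal/mol.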